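In the step drawn as `C[C:9](=[CH2:8])[CH-:6][N+:2]#[C:3]CC#N>>C[C:9]1=[CH:6][N:2]=[C:3](CC#N)[CH2:8]1`, a cyanomethyl group sits on C3 and a methyl group on C9, next to the methylene end C8. As drawn, from left to right, this step is a 1,5-electrocyclisation of a C-vinyl nitrile ylide. The reactant `[CH2:8]=[C:9](C)[CH-:6][N+:2]#[C:3]CC#N` is an open chain carrying two formal charges: a negative one on C6, which bears a single hydrogen, and a positive one on N2. N2 is joined to C3 by a triple bond, and C9 to C8 by a double bond. The product `C[C:9]1=[CH:6][N:2]=[C:3](CC#N)[CH2:8]1` is a neutral five-membered ring holding one nitrogen atom. The one new bond between atoms that are unbonded in the reactant is C3-C8, which closes the ring; no bond is drawn as broken. C6-C9 rises to a double bond, and C9-C8 drops to a single bond. The triple bond at N2 is drawn as a double bond in the product. Both reaction energies are differences between the reactant and the product, each at its lowest located minimum, product side less reactant side; the class is one in which one molecule becomes another; a single level serves throughout, B3LYP-D3(BJ)/def2-SVP in the gas phase, for geometries and harmonic frequencies too. In electronic energy the reaction energy is -41.0 kcal/mol, with zero-point energy -39.3 kcal/mol: this step's correction comes to +1.7 kcal/mol. With the count of molecules unchanged no vibration is won from free motion or lost to it; each vibration holds zero-point energy even at absolute zero, and the correction comes from how stiff the vibrations are on either side. Leaving the class aside and counting all 14,077 computed steps in which one molecule becomes another, none larger than 26 non-hydrogen atoms, around a median of 0.0 kcal/mol, four in five of the corrections lie from -0.9 kcal/mol to +1.8 kcal/mol; where no class is known, nothing is added to the electronic reaction energy; keep a margin of 1.8 kcal/mol. In this one class 99 steps are counted: median correction +1.9 kcal/mol, four fifths of them between +1.6 kcal/mol and +2.1 kcal/mol; this step's own correction lies inside that range. To estimate the reaction energy with zero-point energy of a further step of this class, add 1.9 kcal/mol to its electronic reaction energy and allow 0.3 kcal/mol, as far as that range reaches from the median; both margins are on the correction between the two kinds of energy, neither on the level's own error. Worked on this step, the rule by the count of molecules keeps -41.0 kcal/mol; computed: -39.3 kcal/mol; 1.7 kcal/mol apart, inside the count's margin of 1.8 kcal/mol. By the class's median, -41.0 kcal/mol plus 1.9 kcal/mol, the estimate for this step is -39.1 kcal/mol: a gap of 0.2 kcal/mol to the computed -39.3 kcal/mol, inside the class's margin of 0.3 kcal/mol; here the class's rule comes nearer. B3LYP-D3(BJ)/def2-SVP puts this step's electronic reaction energy too high: on the same geometries ωB97M-V/def2-TZVP gives -48.9 kcal/mol.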